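Which bonds have to be broken and which have to be built up in `COC[c:7]1[n:9][n:6](C)[c:8](=O)[o:4]1>>COC[C:7]#[N+:9][N-:6]C.O=[C:8]=[O:4]`, and what barrier does the calculation give for this step? The step drawn here, read from left to right, is a loss of carbon dioxide from a 1,3,4-oxadiazol-2(3H)-one to a nitrile imine. C7-O4 and N6-C8 have to break. C7-N9 rises to a triple bond, and C8-O4 rises to a double bond. No bond forms between atoms that start apart, and N9 and N6 stay joined to each other.

The reactant `COC[c:7]1[n:9][n:6](C)[c:8](=O)[o:4]1` is a five-membered ring, and its ring atoms in sequence are C7, N9, N6, C8 and O4. C7 lies between N9 and O4, carries no hydrogen, and bears the methoxymethyl group through that group's methylene carbon. In the usual drawing of the ring, C7 and N9 share a double bond. N9 bears no substituent and is bonded to C7 and N6. N6 bears a methyl group and links N9 to C8. C8 is the carbonyl carbon of the ring: it bears an exocyclic oxygen and is bonded to N6 and O4. O4 is the ring oxygen, with C7 and C8 as its two neighbours. The reactant as drawn has no formal charges.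

Loss of the two ring bonds opens the ring and gives two molecules. The nitrile imine `C[N-:6][N+:9]#[C:7]COC` has a formal positive charge on N9 and a formal negative charge on N6, with the methoxymethyl group on C7 and the methyl group on N6. In `O=[C:8]=[O:4]`, C8 bears O4 and the former carbonyl oxygen.

Geometries from B3LYP-D3(BJ)/def2-SVP; on them electronic energies in the gas phase, barriers from the reactant at its lowest located minimum. Between B3LYP/def2-SVP and B3LYP-D3(BJ)/def2-SVP this step's barrier moves by -0.2 kcal/mol: from 52.7 kcal/mol to 52.5 kcal/mol. Eight of ten of the 83 steps of its class computed alike show a move between -0.2 kcal/mol and +0.2 kcal/mol, with a median of +0.1 kcal/mol: this step lies at the lower edge of that span. The class's median move, +0.1 kcal/mol, is small: what counts on a next step of this class computed alike is the allowance: the barrier at B3LYP/def2-SVP with the median added came within 0.3 kcal/mol of the barrier at B3LYP-D3(BJ)/def2-SVP in eight of ten or more of these steps. For this step too the sum came within the allowance: 52.8 kcal/mol, 0.3 kcal/mol from its barrier at B3LYP-D3(BJ)/def2-SVP; with nothing added the two barriers lie 0.2 kcal/mol apart; this step is one of the 83 steps counted.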